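`CC(C)[C:2]1=[CH:3][CH2:8][S:5][CH:7]=[CH:1]1`

Let me look at what is drawn. An isopropyl group sits on C2, a ring carbon. C2 carries a double bond to C3, and C3 is joined to the methylene carbon C8. C8 is bonded to the sulfur S5. S5 also holds C7. C7 carries a double bond to C1, and C1 is bonded to C2. That makes a six-membered ring with one sulfur in it. Here is the step: `CC(C)[C:2]1=[CH:3][CH2:8][S:5][CH:7]=[CH:1]1>>CC(C)/[C:2]([CH:3]=[CH2:8])=[CH:1]/[CH:7]=[S:5]`.

Now I read the right side against the left. S5-C8 breaks, and the ring is open. C8-C3 rises to a double bond. C3-C2 drops to a single bond. C2-C1 rises to a double bond. C1-C7 drops to a single bond. S5-C7 rises to a double bond. That settles the bookkeeping. The step drawn here, read from left to right, is a six-electron ring opening of a 2H-thiopyran, in which the bond from sulfur to the saturated ring carbon breaks, to an open-chain thiocarbonyl compound with a cis middle double bond.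

The saddle point and the minima on both sides were optimised at B3LYP-D3(BJ)/def2-SVP. Every other level here is a single point on those geometries. I have three questions. How high is the barrier at the geometry's own level? What do M06-2X/6-311+G(d,p) and PBE0-D3(BJ)/def2-SVP give? How far does each of those two numbers lie from the first?

I need the convention in place before any energy. Energies are given in electronic energy at B3LYP-D3(BJ)/def2-SVP in the gas phase and a barrier is counted from the reactant at its lowest located minimum, unless something else is named.

I start with the geometry's own level, where the calculation finds a barrier of 23.7 kcal/mol at B3LYP-D3(BJ)/def2-SVP in the gas phase, in electronic energy, above the reactant at its lowest located minimum. I take the second level and note a barrier of 29.0 kcal/mol at M06-2X/6-311+G(d,p)//B3LYP-D3(BJ)/def2-SVP in the gas phase, in electronic energy, above the reactant at its lowest located minimum. The third level brings a barrier of 28.0 kcal/mol at PBE0-D3(BJ)/def2-SVP//B3LYP-D3(BJ)/def2-SVP in the gas phase, in electronic energy, above the reactant at its lowest located minimum.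

Now the other end of the path. What separates the ring from the open chain? I begin again with the geometry's own level, which has a 14.3 kcal/mol reaction energy at B3LYP-D3(BJ)/def2-SVP in the gas phase, in electronic energy, between the reactant and the product, each at its lowest located minimum. The second level has a 17.3 kcal/mol reaction energy at M06-2X/6-311+G(d,p)//B3LYP-D3(BJ)/def2-SVP in the gas phase, in electronic energy, between the reactant and the product, each at its lowest located minimum. The third level comes to a 19.6 kcal/mol reaction energy at PBE0-D3(BJ)/def2-SVP//B3LYP-D3(BJ)/def2-SVP in the gas phase, in electronic energy, between the reactant and the product, each at its lowest located minimum.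

That leaves the last question, and I keep the same order of levels. With B3LYP-D3(BJ)/def2-SVP as the reference, M06-2X/6-311+G(d,p)//B3LYP-D3(BJ)/def2-SVP gives a barrier, counted from the reactant at its lowest located minimum, that is 5.3 kcal/mol higher, in electronic energy in the gas phase. With B3LYP-D3(BJ)/def2-SVP as the reference, PBE0-D3(BJ)/def2-SVP//B3LYP-D3(BJ)/def2-SVP gives a barrier, counted from the reactant at its lowest located minimum, that is 4.3 kcal/mol higher, in electronic energy in the gas phase.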